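`C/[CH:4]=[C:1](/[CH:2]=O)[NH2:6]`

Two bonds carry this step: C2-C4 forms and C1-C2 breaks. Written out with its labels, the reaction is `C/[CH:4]=[C:1](/[CH:2]=O)[NH2:6]>>C[CH:4]([CH:2]=O)[C-:1]=[NH2+:6]`. In the starting material `C/[CH:4]=[C:1](/[CH:2]=O)[NH2:6]`, C1 holds three things: the amino nitrogen N6, the aldehyde carbon C2 and the double bond to C4, which itself bears a methyl group and a hydrogen. In the product `C[CH:4]([CH:2]=O)[C-:1]=[NH2+:6]`, the aldehyde group sits on C4. C1 is left with only two neighbours, C4 and N6, and it is drawn with a negative formal charge next to a positive one on N6. As drawn, C1-C4 drops to a single bond and C1-N6 rises to a double bond. So the aldehyde group moves from one carbon to the adjacent one, and at the saddle point the reacting atoms C1, C2 and C4 form a ring of three atoms.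

For somebody who wants to use such a result, the questions are practical ones. How high is the climb to that saddle point? How does the number move when the energies are taken again at another level? The saddle point and the minima on both sides of it were optimised at B3LYP-D3(BJ)/def2-SVP; the other levels are single points on those structures. On conventions, what follows is electronic energy at B3LYP-D3(BJ)/def2-SVP in the gas phase wherever nothing else is named, with each barrier counted from the minimum at the reactant end of the path.

The climb comes first. For the aldehyde shift the calculation gives a barrier in electronic energy above the minimum at the reactant end of the path at B3LYP-D3(BJ)/def2-SVP in the gas phase that comes to 56.0 kcal/mol. Next is the same treatment with the dispersion term left out, which gives a barrier in electronic energy above the minimum at the reactant end of the path at B3LYP/def2-SVP//B3LYP-D3(BJ)/def2-SVP in the gas phase that comes to 55.8 kcal/mol. Then come the two levels with the other basis set. One of them gives a barrier in electronic energy above the minimum at the reactant end of the path at M06-2X/def2-TZVP//B3LYP-D3(BJ)/def2-SVP in the gas phase that comes to 55.2 kcal/mol. The remaining one gives a barrier in electronic energy above the minimum at the reactant end of the path at ωB97M-V/def2-TZVP//B3LYP-D3(BJ)/def2-SVP in the gas phase that comes to 55.1 kcal/mol.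

What does the step cost from one minimum to the other? Here the calculation gives a reaction energy in electronic energy between the minima at the two ends of the path at B3LYP-D3(BJ)/def2-SVP in the gas phase that comes to 37.7 kcal/mol. The dispersion-free single point gives a reaction energy in electronic energy between the minima at the two ends of the path at B3LYP/def2-SVP//B3LYP-D3(BJ)/def2-SVP in the gas phase that comes to 37.6 kcal/mol. The third level in the series gives a reaction energy in electronic energy between the minima at the two ends of the path at M06-2X/def2-TZVP//B3LYP-D3(BJ)/def2-SVP in the gas phase that comes to 34.8 kcal/mol. The fourth gives a reaction energy in electronic energy between the minima at the two ends of the path at ωB97M-V/def2-TZVP//B3LYP-D3(BJ)/def2-SVP in the gas phase that comes to 32.9 kcal/mol.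

Now the shifts of the barrier against the level of the geometry, in the same order. As for dispersion, at B3LYP-D3(BJ)/def2-SVP, in electronic energy, the D3(BJ) dispersion term moves the barrier, counted from the minimum at the reactant end of the path, by 0.2 kcal/mol, which counts as about the same. For the next level in line, in electronic energy in the gas phase, the change from B3LYP-D3(BJ)/def2-SVP to M06-2X/def2-TZVP//B3LYP-D3(BJ)/def2-SVP moves the barrier, counted from the minimum at the reactant end of the path, by 0.8 kcal/mol, which counts as about the same. To close the series, in electronic energy in the gas phase, the change from B3LYP-D3(BJ)/def2-SVP to ωB97M-V/def2-TZVP//B3LYP-D3(BJ)/def2-SVP moves the barrier, counted from the minimum at the reactant end of the path, by 0.9 kcal/mol, which counts as about the same.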